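Which groups sit on the ring of `c1ccc([C@@H:1]2[C:3](C3CC3)=[CH:5][CH2:4][N:9]=[N:8]2)cc1`? C1 carries a phenyl group and one hydrogen, and it is a stereocentre. Its carbon neighbour C3 carries a cyclopropyl group and is joined by a double bond to C5, which holds one hydrogen. C4 is a methylene group, bonded to C5 and to N9. N9 is joined by a double bond to N8, and N8 is bonded to C1. The ring counts six atoms: four carbons and two nitrogens.

What does the step make of this ring? The reaction as drawn is `c1ccc([C@@H:1]2[C:3](C3CC3)=[CH:5][CH2:4][N:9]=[N:8]2)cc1>>c1ccc(/[CH:1]=[C:3](/C2CC2)[CH:5]=[CH2:4])cc1.[N:8]#[N:9]`. The two nitrogens leave as one molecule, `N#N`, and the ring is gone. What remains is the open chain `[CH2:4]=[CH:5]/[C:3](=[CH:1]\c1ccccc1)C1CC1`, a diene with its carbons in the order C1, C3, C5, C4.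

Which bonds have to change? C1-N8 breaks and C4-N9 breaks. The two are unlike as drawn: C1-N8 has the phenyl-bearing carbon at one end, and C4-N9 has a methylene carbon. Every pair of atoms bonded in the products was bonded already in the ring. The ring holds two double bonds, and the products hold two double bonds and one triple bond.

What becomes of the groups? The phenyl group stays on C1 and the cyclopropyl group stays on C3, and both stand on the double bond C1-C3 of the diene. C5 and C4 carry hydrogens alone. C1 is a stereocentre in the ring and no longer one in the diene.

How high is the pass from the ring to the two products?

No structure was relaxed in a solvent: each number there rests on single points at the gas-phase geometries and is set against the gas phase; energies are electronic, at B3LYP-D3(BJ)/def2-SVP, the barrier counted from the minimum at the reactant end of the path; 0.5 kcal/mol or less counts as about the same. The calculation finds a barrier of 10.7 kcal/mol in the gas phase for this step.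

In acetonitrile the conductor-like model raises the barrier by 2.2 kcal/mol and SMD raises it by 2.7 kcal/mol. In toluene the conductor-like model raises the barrier by 1.2 kcal/mol and SMD raises it by 1.3 kcal/mol. Acetonitrile leaves the barrier 1.0 kcal/mol above where toluene leaves it, both in the conductor-like model.

Charges are IAO charges. The labelled atoms are C1 with its phenyl group, C3 with its cyclopropyl group, the ring carbon C5, the methylene carbon C4 and the ring nitrogens N8 and N9: C1-N8 and C4-N9 break, C1-C3 and C5-C4 rise to double bonds, C3-C5 drops to a single bond and N9-N8 rises to a triple bond. At the transition state the labelled atoms bear about as much charge, signs aside, as at the reactant end of the path. Of every 100 steps computed alike whose labelled atoms bear about as much charge, signs aside, at the transition state, acetonitrile in the conductor-like model lowers the barrier in 46, leaves it about the same in 36 and raises it in 18: this step is one of the 18 with the higher barrier; in SMD acetonitrile raises this step's barrier.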